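`COc1ccc([C:1]2=[CH:9][C@@H:6]3[O:7][C:10](=O)[C@@:2]2(F)[CH:4]=[CH:3]3)cc1>>O=[C:10]=[O:7].COc1ccc(-[c:1]2[c:2](F)[cH:4][cH:3][cH:6][cH:9]2)cc1`

`O=[N+]([O-])c1ccc([C:1]2=[CH:9][C@H:6]3[O:7][C:10](=O)[C@:2]2(F)[CH:4]=[CH:3]3)cc1>>O=[C:10]=[O:7].O=[N+]([O-])c1ccc(-[c:1]2[c:2](F)[cH:4][cH:3][cH:6][cH:9]2)cc1`

The two reactions drawn here belong to one class: read from left to right, each is a retro-Diels-Alder loss of carbon dioxide from the bicyclic adduct of a 2-pyrone and an alkyne.

One thing changes between the two structures: the aryl ring on C1 carries a methoxy group in the 4-methoxyphenyl member and a nitro group in the 4-nitrophenyl member, in each case at the ring position opposite its link to C1. The rest of the drawing has the same atoms and the same connections. Each reactant is a bicyclic lactone with C2 and C6 as bridgeheads. Three bridges link them: C1 and C9, joined by a double bond; C4 and C3, also joined by a double bond; and the lactone bridge, in which the carbonyl carbon C10 is bonded to C2 and the ring oxygen O7 is bonded to C6. Fluorine sits on C2, and C6 carries a hydrogen.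

In both members two bonds break, C2-C10 and C6-O7, and no new bond forms between atoms that were apart. C10, O7 and the carbonyl oxygen leave as carbon dioxide, and O7-C10 rises to a double bond. The carbons left behind, C1, C9, C6, C3, C4 and C2, end as a benzene ring. The second product is therefore a fluorinated biphenyl, with fluorine on C2 and the aryl ring on the neighbouring C1.

C1 is bonded to C2, an atom that loses a bond, so the aryl ring stands next to a reacting atom. The methoxy or nitro group lies further off, on that aryl ring.

The two barriers have the same kind of zero: the reactant at its lowest located minimum; gaps of 1.0 kcal/mol or less are left uncalled; each structure is the one optimised in the gas phase, with the solvent model added by a single-point calculation; electronic energy and the level B3LYP-D3(BJ)/def2-SVP apply to every barrier here.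

In the gas phase one finds a barrier of 11.8 kcal/mol for the 4-methoxyphenyl member and of 14.0 kcal/mol for the 4-nitrophenyl member: the 4-methoxyphenyl member has the lower barrier, by 2.2 kcal/mol.

In a conductor-like polarizable continuum model of toluene, the 4-methoxyphenyl member has a barrier of 11.2 kcal/mol and the 4-nitrophenyl member one of 13.3 kcal/mol; between the two lies a gap of 2.1 kcal/mol, the 4-methoxyphenyl member being the lower.

The 4-methoxyphenyl member's barrier moves by -0.6 kcal/mol from the gas phase to the conductor-like model of toluene, the 4-nitrophenyl member's by -0.7 kcal/mol; with its sign, as the 4-nitrophenyl member's barrier less the 4-methoxyphenyl member's, the gap reads +2.2 kcal/mol and then +2.1 kcal/mol: a move of 0.1 kcal/mol.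

Taking the counted pairs of the class together, 329 pairs of 247 reactions, the same change of medium moves a barrier by 0.5 kcal/mol in the median and a pair's gap by 0.2 kcal/mol, sizes without sign; eight of ten gaps move by 0.4 kcal/mol or less; the order that is called in the gas phase, in 129 pairs, stands in the conductor-like model of toluene in 115, is turned round in none and is too close to call in 14; this pair is one of those counted.

As for a further pair of this class, the estimate of the gap in the conductor-like model of toluene is the gap in the gas phase, to within 0.4 kcal/mol in eight cases of ten; the barriers themselves move at least twice as far: 0.5 kcal/mol in the median against 0.2 kcal/mol; how true the continuum model is lies outside these numbers.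

The gap of this pair moves by 0.1 kcal/mol, which lies within the 0.4 kcal/mol that covers eight cases of ten; the 4-methoxyphenyl member has the lower barrier in the gas phase and in the conductor-like model of toluene alike: the order holds.

How often such an estimate holds was counted on some computed cases of the class; for further cases it may hold less often.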